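In `CO[c:2]1[cH:1][cH:9]o[cH:6]1` a methoxy group sits on C2, and C2 is bonded to C1 and C6. The ring oxygen links C6 to C9, so these two carbons flank that oxygen. C6 has the methoxy-bearing C2 as its other ring neighbour, and C9 has C1, which carries a hydrogen. In `c1ccc([N:8]=[O:3])cc1` a phenyl group sits on N8, and N8 is double-bonded to O3. The product as drawn is `CO[C:2]1=[CH:1][C@H:9]2O[C@@H:6]1[O:3][N:8]2c1ccccc1`.

As drawn, from left to right, this step is a hetero-Diels-Alder reaction of a diene with a heterodienophile.

What changes between the two sides? C9-N8 forms and C6-O3 forms. C1-C2 rises to a double bond, while C9-C1 and C2-C6 each drop to a single bond, and N8-O3 drops to a single bond. The methoxy group stays on C2, the phenyl group stays on N8, and the ring oxygen now bridges C9 and C6.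

Where does the geometry of this path come from? The saddle point and the minima on both sides were optimised at B3LYP-D3(BJ)/def2-SVP in the gas phase, and every other level here is a single point on those geometries. The saddle point is exo, with phenyl as the reference group, and there the reacting atoms form a ring of six atoms.

How high does this saddle point lie? Energies are given in electronic energy at B3LYP-D3(BJ)/def2-SVP in the gas phase and a barrier is counted from the separated molecules, unless something else is named. The calculation gives a barrier of 14.1 kcal/mol at B3LYP-D3(BJ)/def2-SVP in the gas phase, in electronic energy, above the separated molecules. Which reaction energy goes with it? Here the two sides are separated by a reaction energy of -7.1 kcal/mol at B3LYP-D3(BJ)/def2-SVP in the gas phase, in electronic energy, between the separate, relaxed molecules of the two sides.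

What does B3LYP/def2-SVP make of these geometries? Its single points yield a barrier of 21.1 kcal/mol at B3LYP/def2-SVP//B3LYP-D3(BJ)/def2-SVP in the gas phase, in electronic energy, above the separated molecules. For the two sides of the step they yield a reaction energy of 0.8 kcal/mol at B3LYP/def2-SVP//B3LYP-D3(BJ)/def2-SVP in the gas phase, in electronic energy, between the separate, relaxed molecules of the two sides. Set against the level of the geometry, from B3LYP-D3(BJ)/def2-SVP to B3LYP/def2-SVP//B3LYP-D3(BJ)/def2-SVP the barrier, counted from the separated molecules, rises by 7.0 kcal/mol; both barriers are in electronic energy in the gas phase.

The last question concerns PBE0-D3(BJ)/def2-SVP: what number does it put on this saddle point? Single points there come to a barrier of 11.0 kcal/mol at PBE0-D3(BJ)/def2-SVP//B3LYP-D3(BJ)/def2-SVP in the gas phase, in electronic energy, above the separated molecules. The two sides of the step stand apart by a reaction energy of -14.6 kcal/mol at PBE0-D3(BJ)/def2-SVP//B3LYP-D3(BJ)/def2-SVP in the gas phase, in electronic energy, between the separate, relaxed molecules of the two sides. Set against the level of the geometry once more, from B3LYP-D3(BJ)/def2-SVP to PBE0-D3(BJ)/def2-SVP//B3LYP-D3(BJ)/def2-SVP the barrier, counted from the separated molecules, falls by 3.1 kcal/mol; both barriers are in electronic energy in the gas phase.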